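Which bonds change in the step `C=[C:6](O)[C:5](=C)[C:4](O)=[O:1]>>C=[C:6](O)[O:1][C:4](O)=[C:5]=C`, and where does its barrier stand among the steps of its class?

The reacting carbon C6 is an enol carbon: it bears a hydroxyl group and a methylene end. Its neighbour C5 bears a second methylene end. On the other side of C5 stands C4, the carbon of a carboxylic acid group, with a hydroxyl group and the carbonyl oxygen O1. The steps of its class are taken from two public data sets and computed anew: those in which the same pattern of bonds between the same elements forms, breaks and changes in order.

The reactant is a neutral, open-chain diene: C6 and C5 are joined by a single bond, each carries its own methylene end, and the acid group hangs on C5. None of the carbons C4, C5 and C6 bears a hydrogen, and O1 is bonded to C4 alone.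

The step carries C6, with its hydroxyl group and its methylene end, from carbon to oxygen. C6-C5 breaks. C6-O1 forms. C4-O1 drops to a single bond. C4-C5 rises to a double bond. All four changes belong to the same step, and at the saddle point the reacting atoms C6, C5, C4 and O1 form a ring of four atoms. Both hydroxyl groups and both methylene ends stay on the carbons that bear them as drawn, and no hydrogen changes place.

The product is a neutral, open-chain isomer of the reactant. Its new link is O1, which now joins C6 and C4, so an oxygen stands in the chain between these two carbons. C5 is now the central carbon of an allene, with one double bond to C4 and one to its methylene end.

Counted from the minimum at the reactant end of the path: electronic energies, gas phase, geometries from B3LYP-D3(BJ)/def2-SVP throughout. From B3LYP/def2-SVP to B3LYP-D3(BJ)/def2-SVP this step's barrier goes from 84.9 kcal/mol to 85.9 kcal/mol: by +1.0 kcal/mol. Eight of ten of the 241 steps of its class computed alike show a move between -0.4 kcal/mol and +0.7 kcal/mol, with a median of +0.3 kcal/mol: this step lies over the upper end of that span. The class's median move, +0.3 kcal/mol, is small: what counts on a next step of this class computed alike is the allowance: the barrier at B3LYP/def2-SVP with the median added came within 0.7 kcal/mol of the barrier at B3LYP-D3(BJ)/def2-SVP in eight of ten or more of these steps. For this step too the sum came within the allowance: 85.2 kcal/mol, 0.7 kcal/mol from its barrier at B3LYP-D3(BJ)/def2-SVP; the allowance is the longer of the span's two sides, so a step beyond the span's nearer end can still lie within the allowance; without the median added the miss is 1.0 kcal/mol; this step is itself among the 241 steps counted.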